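`C[O:3][CH2:6][C@@H:8](C)[NH:5]N`

Look at the drawing before anything else. C6 is a methylene carbon, and it carries the methoxy group through O3. Next to it sits C8, which bears a methyl group, one hydrogen and the hydrazino group through N5. Here is the reaction as drawn: `C[O:3][CH2:6][C@@H:8](C)[NH:5]N>>C[O:3][C@@H:8](C)[CH2:6][NH:5]N`. Compare the two sides and you see a swap: O3 ends up on C8, N5 ends up on C6, and the two carbons stay bonded to each other. So C6-N5 forms and C8-O3 forms, while C6-O3 breaks and C8-N5 breaks. That gives you four bonds to follow.

Before any numbers, take the view of a forecaster who had only these structures. The forecaster reasoned that neither group would leave easily as a neutral fragment. It judged that the main cost would be geometric, with two groups crossing over the pair of carbons. It expected a barrier in the range of concerted exchanges of two sigma bonds on saturated carbons. It reasoned that N5 would be the better nucleophile and would reach toward C6 while C6-O3 had yet to weaken. It expected C6-N5 to change before C6-O3. The forecaster reasoned that reactant and product were so alike that the transition state should sit in the centre of the path. It expected the uneven bond changes to give the path two stages.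

Now you follow the path itself. Barriers are counted from the minimum at the reactant end of the path; unless something else is named they are given in electronic energy, in the gas phase, at B3LYP-D3(BJ)/def2-SVP. By bond order is meant the Wiberg bond order in the IAO basis.

Keep your eye on C6-O3 and C8-N5, the two bonds drawn in the reactant. 2% into the stretch of the path in which the bonds change, the electronic energy at B3LYP-D3(BJ)/def2-SVP in the gas phase stands at 26.0 kcal/mol above the minimum at the reactant end of the path; C6-N5 is 2.17 Å long (bond order 0.07), C8-O3 is 2.43 Å long (0.01), C6-O3 is 1.65 Å long (0.83), C8-N5 is 1.47 Å long (0.95).

Where does the transition state lie? The transition state lies at 51% of the stretch of the path in which the bonds change. Now look at C6-N5 and C8-O3 at that place. 51% into the stretch of the path in which the bonds change, the electronic energy at B3LYP-D3(BJ)/def2-SVP in the gas phase stands at 83.8 kcal/mol above the minimum at the reactant end of the path; C6-N5 is 1.61 Å long (bond order 0.74), C8-O3 is 2.31 Å long (0.12), C6-O3 is 2.30 Å long (0.13), C8-N5 is 1.65 Å long (0.69).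

How far have the four bonds come there? The blind forecast that the transition state would be central holds: the four forming and breaking bonds have made 51% of their change in bond order at the transition state, on average: by that measure (under 40% early, over 60% late) it is central; where it lies on the way, in per cent of the stretch, is another measure.

Do the bonds change together or one after the other? Along the path C6-O3 changes before C8-N5. Which of the two bonds that form moves ahead? Along the path C8-O3 lags behind C6-N5. Turning to the two bonds at C6, the blind forecast that C6-N5 would change before C6-O3 along the path is one that the numbers lean against: they put C6-O3 ahead, though not by enough on every measure for a firm call. The forecast that the path would run in two stages does not hold: the path runs in one stage.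

How high is the climb? The calculation gives a barrier of 83.2 kcal/mol in electronic energy above the minimum at the reactant end of the path at ωB97M-V/def2-TZVP//B3LYP-D3(BJ)/def2-SVP in the gas phase. Next to it stands a barrier of 83.8 kcal/mol in electronic energy above the minimum at the reactant end of the path at B3LYP-D3(BJ)/def2-SVP in the gas phase. The blind forecast of 60.0 kcal/mol for the barrier in electronic energy above the minimum at the reactant end of the path at B3LYP-D3(BJ)/def2-SVP in the gas phase was 23.8 kcal/mol too low.

The point at 51% of the stretch of the path in which the bonds change is not the path's end: its energy stands 84.6 kcal/mol above the minimum at the product end of the path. The step comes with a reaction energy of -0.8 kcal/mol in electronic energy between the minima at the two ends of the path at B3LYP-D3(BJ)/def2-SVP in the gas phase.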